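Bonds to track in `COC(OC)[C@H]1C[C@@H:8]2[C:9](=O)[O:5][C@H:7]1[CH:6]=[CH:4]2>>O=[C:9]=[O:5].COC(OC)[C@H]1C[CH:8]=[CH:4][CH:6]=[CH:7]1`: C8-C9 and C7-O5 have to break, and the drawing shows no new bond between atoms that were apart. As drawn, from left to right, this step is a retro-Diels-Alder loss of carbon dioxide from the bicyclic adduct of a 2-pyrone and an alkene. The reactant `COC(OC)[C@H]1C[C@H:8]2[CH:4]=[CH:6][C@@H:7]1[O:5][C:9]2=O` is a bicycle with bridgeheads C7 and C8, each carrying one hydrogen, joined by three bridges of two atoms each. One bridge is the cyclic ester: C9 is its carbonyl carbon, bonded to C8, and O5 is its ring oxygen, bonded to C7. Another bridge is the alkene, with C6 on C7 and C4 on C8. The third is saturated: a methylene on C8 and, on C7, a ring carbon bearing the dimethoxymethyl group. Carbon dioxide departs with C9 and O5, and O5-C9 rises to a double bond. The remaining six-membered carbocycle `COC(OC)[C@@H]1[CH:7]=[CH:6][CH:4]=[CH:8]C1` is a conjugated diene: C8-C4 and C6-C7 rise to double bonds, C4-C6 drops to a single bond, and C7 and C8 are now alkene carbons.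
Both barriers are electronic energies in the gas phase, counted from the reactant at its lowest located minimum, on geometries from B3LYP-D3(BJ)/def2-SVP. From B3LYP-D3(BJ)/def2-SVP to ωB97M-V/def2-TZVP this step's barrier goes from 31.7 kcal/mol to 38.6 kcal/mol: by +6.9 kcal/mol. Its class, 244 steps computed alike, has a median of +6.9 kcal/mol for that change, with eight of ten from +6.3 kcal/mol to +7.3 kcal/mol: this step lies inside that span. The barrier at ωB97M-V/def2-TZVP of a next step computed alike is estimated by its barrier at B3LYP-D3(BJ)/def2-SVP with the class's median added, give or take 0.6 kcal/mol: it held in eight of ten or more of these steps. If nothing is added, this step's barrier at B3LYP-D3(BJ)/def2-SVP is 6.9 kcal/mol off the one at ωB97M-V/def2-TZVP; the class's median added gives a sum of 38.6 kcal/mol, 0.0 kcal/mol away: within the allowance. The 244 steps counted include this step.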